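Start with what the drawing shows: `C[N:1]=[N+:7]=[N-:3].FC(F)[C:8]#[CH:5]>>C[n:1]1[n:7][n:3][c:8](C(F)F)[cH:5]1`. A methyl group sits on N1, and N3 carries no substituent; N7, between them, bears the formal positive charge and N3 the formal negative one. On the other partner, a difluoromethyl group sits on C8, and C5 carries a single hydrogen. Two bonds form, N1-C5 and N3-C8, and the drawn product has the difluoromethyl-bearing carbon C8 joined to N3.

The step drawn here, read from left to right, is a 1,3-dipolar cycloaddition of an azide to an alkyne.

At the saddle point, the reacting atoms N1, N7, N3, C8 and C5 form a ring of five atoms. That saddle point and the minima on both sides were optimised at B3LYP-D3(BJ)/def2-SVP in the gas phase, and every other level enters as a single point on those structures. A careful reader has to ask three things. How high is the saddle point at the level that located it? What does each further level give for the same structures? How large is each shift?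

Unless the sentence names something else, read every energy as electronic energy at B3LYP-D3(BJ)/def2-SVP in the gas phase and every barrier as measured from the separated molecules. The level that located the structures comes first, with an 11.8 kcal/mol barrier above the separated molecules, in electronic energy at B3LYP-D3(BJ)/def2-SVP in the gas phase. The first single point brings a 15.1 kcal/mol barrier above the separated molecules, in electronic energy at M06-2X/6-31G(d)//B3LYP-D3(BJ)/def2-SVP in the gas phase. The second brings a 16.9 kcal/mol barrier above the separated molecules, in electronic energy at ωB97M-V/def2-TZVP//B3LYP-D3(BJ)/def2-SVP in the gas phase.

What separates the two ends of the step? Taken in the same sequence, the calculation starts with a reaction energy that comes to -80.1 kcal/mol between the separate, relaxed molecules of the two sides, in electronic energy at B3LYP-D3(BJ)/def2-SVP in the gas phase. The first single point brings a reaction energy that comes to -85.3 kcal/mol between the separate, relaxed molecules of the two sides, in electronic energy at M06-2X/6-31G(d)//B3LYP-D3(BJ)/def2-SVP in the gas phase. The second brings a reaction energy that comes to -80.3 kcal/mol between the separate, relaxed molecules of the two sides, in electronic energy at ωB97M-V/def2-TZVP//B3LYP-D3(BJ)/def2-SVP in the gas phase.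

That leaves the shifts in the barrier, and the question of what each single point changes against the level of the geometry. Taking the first single point, set against B3LYP-D3(BJ)/def2-SVP, M06-2X/6-31G(d)//B3LYP-D3(BJ)/def2-SVP raises the barrier, counted from the separated molecules, by 3.3 kcal/mol; both barriers are in electronic energy in the gas phase. Taking the second, set against B3LYP-D3(BJ)/def2-SVP, ωB97M-V/def2-TZVP//B3LYP-D3(BJ)/def2-SVP raises the barrier, counted from the separated molecules, by 5.1 kcal/mol; both barriers are in electronic energy in the gas phase.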